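We write the step on the board and take our time over it: `CS(=O)(=O)[C:5]([CH:7]=[CH2:4])=[CH2:1].C[C:3](C(=O)C(F)(F)F)=[CH2:2]>>CS(=O)(=O)[C:5]1=[CH:7][CH2:4][C@:3](C)(C(=O)C(F)(F)F)[CH2:2][CH2:1]1`. The forecaster thought that both molecules would be electron-poor. The step drawn here, read from left to right, is a Diels-Alder reaction. Partner A is `[CH2:4]=[CH:7][C:5](=[CH2:1])S(C)(=O)=O`, which bears C1, C4, C5 and C7, and partner B is `[CH2:2]=[C:3](C)C(=O)C(F)(F)F`, which bears C2 and C3.

Let us read the drawing slowly. Partner A carries a methylsulfonyl group on C5, and its carbon chain runs from C1 through C5 and C7 to C4. Partner B carries a methyl group and a trifluoroacetyl group on C3, and C2 is its bare methylene end. Two bonds form, C1-C2 and C4-C3, and a ring of six carbons closes. C7-C5 rises to a double bond, C5-C1 and C4-C7 drop to single bonds, and C3-C2 drops to a single bond.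

Now we follow what the forecaster reasoned from these groups. The forecaster reasoned that the methylsulfonyl group on C5 would withdraw electrons strongly. It reasoned that the trifluoroacetyl group on C3 would leave partner B poor in electrons as well. Any polarization between two such partners should be weak. The forecaster expected a rather high barrier for that reason. The loss of translational and rotational freedom should make the barrier worse in free energy, since two molecules would become one.

The forecaster thought that the methyl group on C3 would be a mild donor. It judged C2 to be the carbon easier to approach. The forecaster expected C1-C2 to be considerably more developed than C4-C3. C1-C2 should stand near a typical forming-bond distance, and C4-C3 should stay long. The forecaster reasoned that an exothermic ring formation and a high barrier would make the transition state central.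

Now we turn to the calculation and stand at the saddle point, starting at the methylene end of partner B. The optimised structure has a C1-C2 distance of 2.01 Å at the transition state. The forecast of 2.12 Å for C1-C2 is 0.11 Å longer than the calculated value and counts as a hit. We walk across to the opposite side of the ring, where the computed geometry has a C4-C3 distance of 2.70 Å. The forecast of 2.62 Å for C4-C3 is 0.08 Å shorter than the calculated value and counts as a hit.

How far have the bonds come at this point? To talk about that we fix our terms: charges are IAO charges and bond orders are Wiberg bond orders in the IAO basis, at B3LYP-D3(BJ)/def2-SVP. For the two forming bonds the saddle point shows a C1-C2 bond order of 0.48 at the transition state and a C4-C3 bond order of 0.18. The chain of partner A shows a C7-C5 bond order of 1.30, a C4-C7 bond order of 1.62 and a C5-C1 bond order of 1.42. On partner B we read a C3-C2 bond order of 1.41. Counted as progress, C1-C2 stands at 47% of its change in bond order, and C4-C3 stands at 19% of its change in bond order. On average the two forming bonds stand at 33% of their change in bond order. The blind forecast that the transition state would be central does not hold: this is an early transition state.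

What of the course of the bond changes along the path? Along the path the bonds change in one stage, and along the path C4-C3 lags behind C1-C2. The calculation also assigns a synchronicity of 0.57 at the transition state.

Energies come next, and we agree on the convention for them: unless the sentence names something else, read every energy as free energy (harmonic, 1 M) at ωB97M-V/def2-TZVP on geometries from B3LYP-D3(BJ)/def2-SVP in the gas phase and every barrier as measured from the separated molecules. Which pairing of frontier orbitals has the narrower gap? The gap from the HOMO of partner A to the LUMO of partner B at B3LYP-D3(BJ)/def2-SVP, 4.9 eV, is smaller than the gap from the HOMO of partner B to the LUMO of partner A at B3LYP-D3(BJ)/def2-SVP, 6.0 eV. Now the price of the geometry. The electronic distortion energy of partner B at B3LYP-D3(BJ)/def2-SVP in the gas phase, 11.1 kcal/mol, is smaller than that of partner A, 16.7 kcal/mol. Against that price stands an electronic interaction energy of -23.6 kcal/mol between the two distorted partners at the transition state at B3LYP-D3(BJ)/def2-SVP in the gas phase.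

For the step as a whole, the calculation arrives at a reaction energy of -29.6 kcal/mol in free energy (harmonic, 1 M) between the separate, relaxed molecules of the two sides at ωB97M-V/def2-TZVP//B3LYP-D3(BJ)/def2-SVP in the gas phase. That leaves the climb, which we take in two parts. On the bare electronic surface we note a barrier of 4.3 kcal/mol in electronic energy above the separated molecules at B3LYP-D3(BJ)/def2-SVP in the gas phase. Then comes the second part. The barrier in free energy (harmonic, 1 M) above the separated molecules in the gas phase, always with the saddle point and the minima on both sides as optimised at B3LYP-D3(BJ)/def2-SVP, comes to 17.6 kcal/mol at B3LYP-D3(BJ)/def2-SVP, 29.4 kcal/mol at B3LYP/6-31G(d), 26.2 kcal/mol at M06-2X/def2-TZVP, 27.0 kcal/mol at ωB97X-D/def2-TZVP and 26.9 kcal/mol at ωB97M-V/def2-TZVP. The blind forecast of 31.0 kcal/mol for the barrier in free energy (harmonic, 1 M) above the separated molecules at ωB97M-V/def2-TZVP//B3LYP-D3(BJ)/def2-SVP in the gas phase lies 4.1 kcal/mol over the calculated value.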